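Look at what sits on the reacting atoms in `C/[N:6]=[N+:5](\C)[N-:1]C(=O)C(F)F.C[C:3]#[CH:7]>>C[N:6]1[N:5](C)[N:1](C(=O)C(F)F)[CH:7]=[C:3]1C`: you find a methyl group on N6, another on the central N5, a difluoroacetyl group on N1, a methyl group on C3 and a hydrogen on C7.

The step drawn here, read from left to right, is a 1,3-dipolar cycloaddition of an azimine to an alkyne.

What are the two molecules on the left? One is an open chain of three nitrogens, N6, N5 and N1, drawn with a double bond N6-N5, a positive charge on N5 and a negative charge on N1. The other is propyne, with its triple bond C3-C7 at the end of the carbon chain. And on the right? You see one neutral molecule, a five-membered ring that holds all three nitrogens and both alkyne carbons. Which bonds are new? You count two. N6-C3 forms between the two end atoms that carry methyl groups, and N1-C7 forms between the acylated nitrogen and the carbon that carries the hydrogen. Which bonds are gone? As drawn, no pair of atoms loses its link altogether. N6-N5 drops to a single bond. C3-C7 is a triple bond on the left and a double bond on the right. The two formal charges of the chain are absent from the product as drawn.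

Everything here is at B3LYP-D3(BJ)/def2-SVP in the gas phase, the geometries and harmonic frequencies too; a reaction energy here is the product side's energy less the reactant side's, taken between the separate, relaxed molecules of the two sides; throughout this class two molecules become one; 298.15 K, every species an ideal gas at 1 atm. A correction of +17.1 kcal/mol leads from this step's reaction energy of -62.0 kcal/mol in electronic energy to -44.9 kcal/mol in free energy. The entropy term alone comes to +14.0 kcal/mol: the product is one molecule where two moved and turned freely, and that motion is now vibration; zero-point energy and thermal enthalpy make up the other +3.1 kcal/mol of the correction. For the 22,021 computed steps of whatever class in which two molecules become one, the largest with 28 non-hydrogen atoms, +18.1 kcal/mol is the median correction, and from +16.1 kcal/mol to +19.7 kcal/mol lie four in five; for a similar step of a class not counted here: add 18.1 kcal/mol to its electronic reaction energy; margin 2.0 kcal/mol. That count is mostly of cycloadditions, though, and a whole class of any kind can lie outside its margin, often at about 15 kcal/mol. The 413 steps counted for this class have their median correction at +17.3 kcal/mol, and four in five of the corrections lie between +15.5 kcal/mol and +18.9 kcal/mol; this step lies inside that range. Knowing the class sharpens the estimate: add 17.3 kcal/mol to the electronic reaction energy of a further step to reach the one in free energy, margin 1.8 kcal/mol, as far as that range reaches from the median; such a margin covers the correction alone and says nothing of how accurate either reaction energy is. On this step, by the count of molecules alone, -62.0 kcal/mol plus 18.1 kcal/mol gives -43.9 kcal/mol, 1.0 kcal/mol from the computed -44.9 kcal/mol: inside the count's margin of 2.0 kcal/mol. By the class's rule the estimate is -62.0 kcal/mol plus 17.3 kcal/mol, or -44.7 kcal/mol: a gap of 0.2 kcal/mol to the computed -44.9 kcal/mol, inside that rule's margin of 1.8 kcal/mol; here the class's rule comes nearer. This step's electronic reaction energy is better taken from ωB97M-V/def2-TZVP, which on the same geometries gives -59.0 kcal/mol.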